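Student: How would you estimate, from the drawn structures alone, how high the barrier of this step is and what its transition state looks like?

Let me walk you through it the way a forecaster did who saw only the structures. The forecaster pictured a closed loop of reacting atoms in which a hydrogen is handed over while a carbon-carbon bond is made. Before we follow that thought, you need the names: partner A is `C[C:5]1=[C:9](C)[CH2:2]1`, which bears C2, C5, H2 and C9, and partner B is `O=[C:4]=[O:1]`, which bears O1 and C4. In the drawing, C5 and C9 are the two doubly bonded ring carbons of the three-membered ring, each with a methyl group, and C2 is the saturated ring carbon that carries H2. The bonds that must change can be read off directly. C5-C4 forms, O1-H2 forms, and C2-H2 breaks. The ring double bond moves over, so the product is again a three-membered ring with one double bond, and C5 now carries the acid group.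

On the barrier, the forecaster reasoned that the linear triatomic molecule would be reluctant to react, since it would have to bend and give up one of its strong double bonds. It thought that the ring would bring no relief, because reactant and product should both keep the same kind of small unsaturated ring. The forecaster argued that the reactive ring double bond and the two methyl groups would ease the climb somewhat. The hydrogen on C2 was expected to be rigidly placed and to line up with the cyclic arrangement.

On the geometry, the forecaster judged that the carbon of the triatomic molecule would be its more electrophilic site and that its oxygen would be a weak base. The forecaster concluded that carbon-carbon bonding should run further than the hydrogen transfer. Even so, it expected the new carbon-carbon contact to be still clearly stretched at the saddle point, with the hydrogen somewhere between its two partners. The transition state as a whole should then lie near the middle of the path.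

Now to the calculation, beginning with the geometry. For the new carbon-carbon bond the optimised saddle point has C5-C4 at 1.63 Å at the transition state, against C5-C4 at 1.52 Å at the product end of the path. On that distance, the blind forecast of 2.05 Å for C5-C4 at the transition state is 0.42 Å longer than the calculated value. The travelling hydrogen comes next: the same structure has O1-H2 at 1.39 Å and C2-H2 at 1.24 Å. The forecast of 1.35 Å for O1-H2 is 0.04 Å shorter than the calculated value and counts as a hit.

Lengths are one way of asking how far a bond has come; bond orders are another. A word on the convention: the bond orders are of Wiberg's kind, in the IAO basis and the charges are IAO charges, at B3LYP-D3(BJ)/def2-SVP. By this count, C5-C4 has made 80% of its change in bond order at the transition state, while O1-H2 has made 36% of its change in bond order and C2-H2 has made 40% of its change in bond order. Over all three, the three forming and breaking bonds have made 52% of their change in bond order on average. As to where the saddle point stands on the path, the blind forecast that the transition state would be central holds: the transition state is central.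

You also asked how electrons move between the two molecules. In the computed structure, partner A has given up 0.46 e of charge at the transition state.

That leaves the height of the climb. The convention for energies is this: unless something else is named, an energy here is an electronic energy at ωB97M-V/def2-TZVP on geometries from B3LYP-D3(BJ)/def2-SVP in the gas phase, and a barrier is counted from the complex of the two partners. Two other functionals were tried on the same geometries, and one finds a 39.8 kcal/mol barrier in electronic energy above the complex of the two partners at B3LYP-D3(BJ)/def2-SVP in the gas phase and a 44.5 kcal/mol barrier in electronic energy above the complex of the two partners at M06-2X/def2-TZVP//B3LYP-D3(BJ)/def2-SVP in the gas phase. The reference value is a 41.5 kcal/mol barrier in electronic energy above the complex of the two partners at ωB97M-V/def2-TZVP//B3LYP-D3(BJ)/def2-SVP in the gas phase. Set beside this number, the blind forecast of 40.0 kcal/mol for the barrier in electronic energy above the complex of the two partners at ωB97M-V/def2-TZVP//B3LYP-D3(BJ)/def2-SVP in the gas phase lies 1.5 kcal/mol under the calculated value and counts as a hit.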